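`C/[C:6](CC#N)=[S+:3]\[O-:8].FC(F)(F)[C:5]#[C:9]C(F)(F)F>>C[C@@:6]1(CC#N)[S:3][O:8][C:9](C(F)(F)F)=[C:5]1C(F)(F)F`

`COC/[C:6](C)=[S+:3]/[O-:8].FC(F)(F)[C:5]#[C:9]C(F)(F)F>>COC[C@@:6]1(C)[S:3][O:8][C:9](C(F)(F)F)=[C:5]1C(F)(F)F`

One class holds both reactions shown: taken from left to right as drawn, either one is a 1,3-dipolar cycloaddition of a sulfine (a thiocarbonyl oxide) to an alkyne.

The alkyne is common to the cyanomethyl member and the methoxymethyl member: on the left-hand side of each reaction stands the same molecule, with C5 and C9 joined by a triple bond and a trifluoromethyl group on each of these two carbons. The sulfine core is common as well: C6 is doubly bonded to S3, which carries a formal positive charge, and S3 is singly bonded to O8, which carries a formal negative charge. C6 bears a methyl group in both members. On the right-hand side of each reaction stands one neutral molecule, a ring of five atoms running C6, S3, O8, C9, C5. Two bonds form, and they are the same in both reactions: C6-C5 joins the sulfine carbon to one alkyne carbon, and O8-C9 joins the sulfine oxygen to the other. C6-S3 drops to a single bond, C5-C9 is a double bond on the right-hand side, and the formal charges on S3 and O8 are gone. The one group that is changed is the second substituent on C6: a cyanomethyl group in the cyanomethyl member, a methoxymethyl group in the methoxymethyl member. On both sides of each reaction this group sits on C6, an atom whose bonds change; on the right-hand side C6 is a ring carbon.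

The level B3LYP-D3(BJ)/def2-SVP and the gas phase are common to the four reaction energies; lower means more negative or less positive, and a lower member is named only where the two differ by more than 1.0 kcal/mol; the structures of reactants and products were optimised once, at B3LYP-D3(BJ)/def2-SVP, and their harmonic frequencies come from that level too; either member's reaction energy is a difference between the separate, relaxed molecules of the two sides: right-hand side less left-hand side; each free energy is that of ideal gases at 1 atm and 298.15 K; where two molecules become one, the free motion of two is traded for vibration in one, and the entropy so lost puts the reaction energy in free energy above the electronic one.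

Taken in electronic energy, the reaction energy is -66.9 kcal/mol in the cyanomethyl member's case and -69.7 kcal/mol in the methoxymethyl member's: the methoxymethyl member is lower in reaction energy by 2.8 kcal/mol.

The reaction energies in free energy are -48.2 kcal/mol (the cyanomethyl member) and -50.7 kcal/mol (the methoxymethyl member); the two differ by 2.5 kcal/mol, with the methoxymethyl member the lower.

The methoxymethyl member's reaction energy less the cyanomethyl member's equals the energy of an exchange on paper, in which the methoxymethyl member's reaction runs forwards and the cyanomethyl member's backwards.

As the kind of energy changes, the cyanomethyl member's reaction energy shifts by +18.7 kcal/mol, the methoxymethyl member's by +19.0 kcal/mol: the difference goes from -2.8 kcal/mol to -2.5 kcal/mol, a change of 0.3 kcal/mol.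

Within the class (566 counted pairs from 461 reactions), by size, reaction energies shift by 17.2 kcal/mol in the median and differences change by 0.6 kcal/mol; eight in ten differences change by no more than 1.0 kcal/mol; a lower member can be named in electronic energy in 435 pairs: in free energy the same member is lower in 403, the other in none, and the call is too close in 32; that count includes this pair.

If a further pair from the class is to be judged, carry the difference in electronic energy over unchanged; eight times out of ten the difference in free energy lies within 1.0 kcal/mol of that; in 403 of the 435 ranked pairs the lower member stays the same; the 0.6 kcal/mol of a difference compares with 17.2 kcal/mol for a reaction energy on its own: at least double; the 1.0 kcal/mol reflects how the differences scatter, not how accurate the harmonic treatment is.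

For this pair the rule is off by 0.3 kcal/mol, a miss within the 1.0 kcal/mol that covers eight pairs in ten; and the methoxymethyl member keeps the lower reaction energy from electronic energy to free energy.

How often such an estimate holds was counted on some computed cases of the class; for further cases it may hold less often.

A basis as small as def2-SVP describes oxidised sulfur poorly. B3LYP-D3(BJ)/def2-SVP puts the electronic reaction energies too low: on the same geometries ωB97M-V/def2-TZVP gives -55.6 kcal/mol for the cyanomethyl member and -57.3 kcal/mol for the methoxymethyl member.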